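How far along its path does the saddle point of this step lie, how does that go with the reaction energy, and does this step go with its class?

The step is `C1CC1[N+:2](=[CH2:1])[O-:6].C1COC([C:3]#[N:9])O1>>C1COC([C:3]2=[N:9][CH2:1][N:2](C3CC3)[O:6]2)O1`, and the groups at its reacting atoms can be read straight off the structures. On the one side stands `[CH2:1]=[N+:2]([O-:6])C1CC1`. Its methylene end C1 carries two hydrogens and is double-bonded to N2; N2 carries a formal positive charge and a cyclopropyl group; O6 carries a formal negative charge and is bonded to N2 alone. On the other side stands `[N:9]#[C:3]C1OCCO1`. There C3 and N9 make up a cyano group, with N9 as its terminal atom, bearing no substituent. C3 is bonded to a carbon of a dioxolane ring, and that ring carbon, next to the reacting atom C3, bears one hydrogen and two ring oxygens. The cyclopropyl group therefore stands on N2 and the dioxolane ring on C3, while C1, O6 and N9 carry no group beyond the hydrogens of C1.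

The step drawn here, read from left to right, is a 1,3-dipolar cycloaddition of a nitrone to a nitrile.

The two molecules join end to end, C1 to N9 and O6 to C3. Two bonds form: C1-N9, a new bond between the methylene carbon and the nitrogen of the cyano group, and O6-C3, a new bond between the oxygen of the nitrone and the carbon of the cyano group. No bond breaks in the step as drawn. C1-N2 drops to a single bond. N9-C3 is drawn as a triple bond in the nitrile and as a double bond in the product, `C1COC([C:3]2=[N:9][CH2:1][N:2](C3CC3)[O:6]2)O1`. N2 and O6 are joined on both sides of the arrow, and in the product neither bears a formal charge. The product has a new ring running through O6, C3, N9, C1 and N2. In it C1 is bonded to N2, N9 and its two hydrogens; C3 is bonded to N9, O6 and the dioxolane ring carbon; N2 is bonded to C1, O6 and the cyclopropyl group. The cyclopropyl group and the dioxolane ring are drawn intact in the product. At the saddle point the reacting atoms form a ring of five atoms.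

Counted from the complex of the two partners, the energies are electronic, at B3LYP-D3(BJ)/def2-SVP in the gas phase; how far a bond has come is measured by the share made of its change in Wiberg bond order from end to end of the path. The barrier comes to 16.6 kcal/mol, the reaction energy to -17.7 kcal/mol. The saddle point has C1-N9 at 2.07 Å (bond order 0.39) and O6-C3 at 1.82 Å (bond order 0.46). On the mean the two forming bonds have come 40% of their way at the saddle point; the 57 steps of its class computed alike show a median of 40%, eight of ten between 36% and 42%: this step lies inside that span. Cut in two at their median reaction energy, -16.6 kcal/mol, these steps part so: the more downhill half has its saddle points at a median of 39%, the other half at 41%: in this class the bonds have come less far at the saddle points of the more downhill steps; this step is of the more downhill half. Taken class by class, 154 classes computed alike: the classes' saddle points lie at a median of 26% in the third with the most downhill median reaction energies (-108.0 kcal/mol to -35.0 kcal/mol), 39% in the middle third, 51% in the third at the uphill end (-10.0 kcal/mol to +38.3 kcal/mol); this step's class, at -16.6 kcal/mol, belongs to the middle third; for related steps textbooks know this direction, the more downhill the earlier the saddle point, as the Hammond postulate. In this step's class the bonds have come within 4 points of the class's median in eight of ten or more of the steps: so much to allow for on a next step of the class; less far the more downhill that next step is.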